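Start with what is drawn, and keep your eye on the atoms that carry labels: `C[S:4][O:6][CH2:5][C:1]#[C:8]c1ccc(C#N)cc1>>C[S@@:4](=[O:6])[C:8](c1ccc(C#N)cc1)=[C:1]=[CH2:5]`. What sits on the reacting atoms? S4 carries a methyl group and is bonded to O6. O6 is bonded to the methylene carbon C5, and C5 is joined to C1 of the triple bond. The other alkyne carbon, C8, bears a phenyl ring with a cyano group at its para position.

Which bonds change? C8-S4 forms and C5-O6 breaks, while C1-C5 rises to a double bond, O6-S4 rises to a double bond and C1-C8 drops from a triple to a double bond. At the transition state the reacting atoms form a ring of five atoms. As drawn, from left to right, this step is a [2,3]-sigmatropic rearrangement of a propargylic sulfenate to an allenyl sulfoxide.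

What would you expect from these structures alone? The forecaster reasoned that the alkyne would have to bend as sulfur approached C8. It expected the cyanophenyl ring to help by taking up negative character at C8. It thought the change from alkyne to allene would cost something. The forecaster argued that a weak sulfur-oxygen single bond would be traded for a strong double bond.

And the overall balance? The forecaster expected the product to lie clearly below the reactant. It reasoned that the sulfinyl group would be much preferable to the sulfenate ester, and that the allene would gain conjugation with the aryl ring and the sulfinyl group. It expected the cost of the allene to trim that gain somewhat.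

Now to the calculation. The setting, unless another is named: electronic energy, ωB97M-V/def2-TZVP//B3LYP-D3(BJ)/def2-SVP, the gas phase, with a barrier measured from the reactant at its lowest located minimum. How high is the saddle point? The calculation gives a 21.4 kcal/mol barrier in electronic energy above the reactant at its lowest located minimum at ωB97M-V/def2-TZVP//B3LYP-D3(BJ)/def2-SVP in the gas phase. The blind forecast of 16.0 kcal/mol for the barrier in electronic energy above the reactant at its lowest located minimum at ωB97M-V/def2-TZVP//B3LYP-D3(BJ)/def2-SVP in the gas phase came out 5.4 kcal/mol too low.

Is there a second starting point? Yes, and from it you get a 21.4 kcal/mol barrier in electronic energy above the minimum at the reactant end of the path at ωB97M-V/def2-TZVP//B3LYP-D3(BJ)/def2-SVP in the gas phase.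

What happens when you keep the geometries and change the level? On the geometries optimised at B3LYP-D3(BJ)/def2-SVP, the saddle point's and those of the minima on both sides, the barrier in electronic energy above the reactant at its lowest located minimum in the gas phase comes to 21.1 kcal/mol at B3LYP-D3(BJ)/def2-SVP, 23.0 kcal/mol at B3LYP/6-31G(d), 26.4 kcal/mol at M06-2X/6-311+G(d,p) and 21.4 kcal/mol at ωB97M-V/def2-TZVP. Take the two shifts one at a time. In electronic energy in the gas phase, the change from B3LYP-D3(BJ)/def2-SVP to B3LYP/6-31G(d)//B3LYP-D3(BJ)/def2-SVP raises the barrier, counted from the reactant at its lowest located minimum, by 1.9 kcal/mol. In electronic energy in the gas phase, the change from B3LYP-D3(BJ)/def2-SVP to M06-2X/6-311+G(d,p)//B3LYP-D3(BJ)/def2-SVP raises the barrier, counted from the reactant at its lowest located minimum, by 5.3 kcal/mol.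

Where does the step lead? The path ends with a reaction energy that comes to -1.8 kcal/mol in electronic energy between the minima at the two ends of the path at ωB97M-V/def2-TZVP//B3LYP-D3(BJ)/def2-SVP in the gas phase. You also find a reaction energy that comes to 7.5 kcal/mol in electronic energy between the minima at the two ends of the path at B3LYP-D3(BJ)/def2-SVP in the gas phase. Next comes a reaction energy that comes to -2.7 kcal/mol in electronic energy between the reactant and the product, each at its lowest located minimum at ωB97M-V/def2-TZVP//B3LYP-D3(BJ)/def2-SVP in the gas phase. The blind forecast of -20.0 kcal/mol for the reaction energy in electronic energy between the reactant and the product, each at its lowest located minimum at ωB97M-V/def2-TZVP//B3LYP-D3(BJ)/def2-SVP in the gas phase came out 17.3 kcal/mol too low.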